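The bonds to be made and broken are read off `C[C@@]1(CO)C[C@@H:7]2[CH:1]=[N:5][C@@:2]1(C)[N:6]=[N:9]2>>C[C@@]1(CO)C[CH:7]=[CH:1][N:5]=[C:2]1C.[N:9]#[N:6]`: C2-N6 and N9-C7 break, and no pair of atoms unbonded in the reactant becomes bonded. As drawn, from left to right, this step is a retro-Diels-Alder loss of dinitrogen from the bicyclic adduct of an azine and an alkene. The reactant `C[C@@]1(CO)C[C@@H:7]2[CH:1]=[N:5][C@@:2]1(C)[N:6]=[N:9]2` has C2 and C7 as its bridgeheads, joined by three two-atom bridges. One bridge is N6-N9, drawn double; another is C1-N5, also drawn double, with N5 bonded to C2 and C1 bonded to C7. The third is a saturated bridge of a ring methylene on C7 and a quaternary carbon on C2, and that quaternary carbon bears a methyl group and a hydroxymethyl group. C2 carries a methyl group of its own, and C7 carries a hydrogen. Dinitrogen, `[N:9]#[N:6]`, departs with N6 and N9, and N6-N9 rises to a triple bond. The other product is `C[C:2]1=[N:5][CH:1]=[CH:7]C[C@@]1(C)CO`, a six-membered ring with N5 as its one nitrogen. In this ring C2-N5 rises to a double bond, C7-C1 rises to a double bond, and C1-N5 drops to a single bond. C2 is now an imine carbon bearing the methyl group, and C7 and C1 each bear one hydrogen. Both barriers are electronic energies in the gas phase, counted from the reactant at its lowest located minimum, on geometries from B3LYP-D3(BJ)/def2-SVP. -1.7 kcal/mol: by so much this step's barrier moves from B3LYP-D3(BJ)/def2-SVP, 7.4 kcal/mol, to B3LYP-D3(BJ)/def2-TZVP, 5.7 kcal/mol. The 376 steps of its class computed alike show -1.3 kcal/mol in the median for that change, eight of ten between -1.5 kcal/mol and -1.1 kcal/mol: this step lies under the lower end of that span. What carries over to a next step computed alike is the barrier at B3LYP-D3(BJ)/def2-SVP plus the class's median, with an allowance of 0.2 kcal/mol, as an estimate of the barrier at B3LYP-D3(BJ)/def2-TZVP: in the class itself that held for eight of ten or more of the steps. This step's own two misses: 1.7 kcal/mol with nothing added, 0.4 kcal/mol with the median added (6.1 kcal/mol against 5.7 kcal/mol); the second is outside the allowance. This step belongs to the 376 steps counted.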